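The question is what each molecule in `O=[C:1]=[CH:8]Br.FC(F)(F)[CH:5]=[O:6]>>O=[C:1]1[C@H:8](Br)[C@H:5](C(F)(F)F)[O:6]1` is, and which bonds between the labelled atoms are new on the product side and which are gone. On the left, C8 carries a bromine atom and one hydrogen and is double-bonded to C1, which also has a double bond to an unlabelled oxygen; C5 carries a trifluoromethyl group and one hydrogen and is double-bonded to O6. The step drawn here, read from left to right, is a [2+2] cycloaddition of a ketene with a carbonyl compound to a beta-lactone. The ketene here is `O=[C:1]=[CH:8]Br`, and the carbonyl compound is the aldehyde `[O:6]=[CH:5]C(F)(F)F`, whose carbonyl carbon is C5. Neither molecule carries a formal charge. The product is the beta-lactone `O=[C:1]1[O:6][C@@H:5](C(F)(F)F)[C@H:8]1Br`, which holds one four-membered ring. Two bonds form: C8-C5 joins the bromine-bearing carbon of the ketene to the aldehyde carbon, and C1-O6 joins the central carbon of the ketene to the aldehyde oxygen. C8-C1 drops to a single bond, and C5-O6 drops to a single bond. No bond breaks in the drawing. C8 and C5 are stereocentres in the product, each drawn with a defined configuration. Each reaction energy is taken between the separate, relaxed molecules of the two sides; electronic energies in the gas phase are used throughout; the geometries come from B3LYP-D3(BJ)/def2-SVP and stay the same at both levels. This step's reaction energy reads -33.6 kcal/mol at B3LYP/def2-SVP and -38.8 kcal/mol at B3LYP-D3(BJ)/def2-SVP, a shift of -5.2 kcal/mol. For this class (383 counted steps), the shift has a median of -5.6 kcal/mol, eight of ten from -7.2 kcal/mol to -4.3 kcal/mol; this step is among those counted and lies inside that span. With a further step of this class in hand, the reaction energy at B3LYP-D3(BJ)/def2-SVP is estimated as the one at B3LYP/def2-SVP less 5.6 kcal/mol; the margin is 1.6 kcal/mol, that span's farthest reach from its median; the margin tells how well the one level can stand in for the other in this class, not how accurate either is. Applied to this step, the rule turns -33.6 kcal/mol into -39.2 kcal/mol (less 5.6 kcal/mol); the calculation at B3LYP-D3(BJ)/def2-SVP has -38.8 kcal/mol, 0.4 kcal/mol away, inside the margin.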